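`N#C[C:4]#[N+:5][O-:3].CC/[CH:1]=[CH:7]/[N+](=O)[O-]`

Two bonds have to be made in this reaction: C4-C7 forms and O3-C1 forms, and each of them is a new link between the two molecules. No drawn bond is cut apart. In the same step C4-N5, drawn as a triple bond, drops to a double bond, and C7-C1, drawn as a double bond, drops to a single bond.

One molecule is the nitrile oxide `N#C[C:4]#[N+:5][O-:3]`. Its reacting chain runs from O3 through N5 to C4. O3 carries a formal negative charge, N5 carries a formal positive charge, and C4 bears a cyano group as its one substituent. The other molecule is the nitroalkene `CC/[CH:1]=[CH:7]/[N+](=O)[O-]`, whose double bond is drawn trans. C1 bears an ethyl group and one hydrogen; C7 bears a nitro group and one hydrogen.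

The product is `CC[C@@H:1]1[O:3][N:5]=[C:4](C#N)[C@H:7]1[N+](=O)[O-]`, and every atom of both molecules is present in it. It contains a five-membered ring of one oxygen, one nitrogen and three carbons. Going round the ring, the atoms are O3, N5, C4, C7 and C1, and then O3 again. O3 remains attached to N5, and neither atom carries a formal charge in the product. The cyano group stays on C4, which is now a ring carbon doubly bonded to N5. The nitro group stays on C7, the ring carbon between C4 and C1, and it keeps its own formal charges. The ethyl group stays on C1, the ring carbon attached to O3. C1 and C7 each retain their hydrogen and are drawn as stereocentres in the ring. Within the cyano, nitro and ethyl groups the bonds are drawn the same on both sides of the reaction.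

As drawn, this reaction is a 1,3-dipolar cycloaddition of a nitrile oxide to an alkene; a card of that class is counted over 40 such reactions that we have computed ourselves, each with a path that joins its two ends; all of them pair a nitrile oxide with an (E)-1,2-disubstituted alkene, come from parent structures in which the group on the nitrile oxide's carbon and the (E) group on the beta carbon of the nitroalkene are varied, and have 10 to 12 non-hydrogen atoms in all. At ωB97M-V/def2-TZVP//B3LYP-D3(BJ)/def2-SVP in the gas phase, all energies are electronic; a barrier counts from the separated molecules. The card's median barrier is 12.3 kcal/mol, and eight of ten of its barriers lie between 8.7 kcal/mol and 15.9 kcal/mol. How far such an estimate carries, the members show: left out in turn and given the median of the others, they are missed by 3.2 kcal/mol on the mean; for 22% of them the estimate lies within two kcal/mol. For this reaction the estimate, the median of the other members, is 11.7 kcal/mol. Computed for this reaction itself, the barrier is 14.0 kcal/mol. That lies inside the span of the card's middle eight tenths. The estimate is 2.3 kcal/mol too low; this miss is smaller than the card's mean error, 3.2 kcal/mol. At the saddle point, C4-C7: between 2.09 Å and 2.25 Å in eight of ten of the card's reactions, 2.19 Å by the card's estimate, 2.23 Å in the calculation; O3-C1: between 2.24 Å and 2.38 Å in eight of ten of the card's reactions, 2.31 Å by the card's estimate, 2.27 Å in the calculation. Judged by how far the bond changes have come, the transition state is early.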